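How high is the climb when this hydrogen travels from one end of the chain to the other, and where does it stand at the top?

Let us begin with what the forecaster could see, and what it could not. It had the structures, the bonds that change, the level and the medium, and it had no number from the calculation. The step as drawn is `CO/[CH:5]=[CH:11]/[CH:7]=[CH:6]\[CH:9]=[C:8](\C(F)(F)F)[CH3:10]>>CO[CH2:5]/[CH:11]=[CH:7]\[CH:6]=[CH:9]/[C:8](C(F)(F)F)=[CH2:10]`.

Take a moment to trace the chain in order: C10, C8, C9, C6, C7, C11 and C5, with C10 and C5 at its two ends. In the reactant a methoxy group sits on C5, and three double bonds run along the chain: C11-C5, C6-C7 and C8-C9. C8 also carries a trifluoromethyl group and the methyl carbon C10, which holds H10. Comparing the two sides of the arrow, H10-C10 breaks and H10-C5 forms. C10-C8 rises to a double bond, as do C9-C6 and C7-C11. C11-C5 drops to a single bond, as do C6-C7 and C8-C9. In the product C5 is a saturated carbon that bears the methoxy group, and C10 is a methylene end. The step drawn here, read from left to right, is a [1,7]-sigmatropic hydrogen shift.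

From these drawings the forecaster reasoned its way to a barrier. The forecaster argued that moving a hydrogen between two carbons would carry an intrinsic cost. The forecaster expected the chain to need considerable twisting as well. The forecaster judged that these two costs would fix the height of the climb. The forecaster pictured H10 roughly midway between C10 and C5 at the top. The forecaster expected the step to cost some energy overall. The forecaster reasoned that this would move the top slightly toward the product side, with H10-C10 a little longer than H10-C5. The forecaster concluded that the position would be best described as central.

Now to the calculation. The height needs a convention: barriers are counted from the reactant at its lowest located minimum; unless something else is named they are given in electronic energy, in the gas phase, at ωB97M-V/def2-TZVP//B3LYP-D3(BJ)/def2-SVP. The surroundings of the molecule are one thing to test. Going from the gas phase to the SMD (solvation model based on density) continuum model of toluene at B3LYP-D3(BJ)/def2-SVP, in electronic energy, moves the barrier, counted from the reactant at its lowest located minimum, by 0.5 kcal/mol, which counts as about the same. Going from the gas phase to the SMD (solvation model based on density) continuum model of acetonitrile at B3LYP-D3(BJ)/def2-SVP, in electronic energy, moves the barrier, counted from the reactant at its lowest located minimum, by 0.9 kcal/mol, which counts as about the same. The functional is the other thing to test. With the saddle point and the minima on both sides kept as optimised at B3LYP-D3(BJ)/def2-SVP, the barrier in electronic energy above the reactant at its lowest located minimum in the gas phase comes to 29.0 kcal/mol at B3LYP-D3(BJ)/def2-SVP, 33.7 kcal/mol at M06-2X/def2-TZVP, 30.8 kcal/mol at ωB97X-D/def2-SVP, 32.8 kcal/mol at ωB97X-D/def2-TZVP and 34.3 kcal/mol at ωB97M-V/def2-TZVP. The blind forecast of 27.0 kcal/mol for the barrier in electronic energy above the reactant at its lowest located minimum at ωB97M-V/def2-TZVP//B3LYP-D3(BJ)/def2-SVP in the gas phase came out 7.3 kcal/mol too low.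

Next comes the geometry at the top of the climb. The optimised structure has a single imaginary frequency of 1315i cm-1. The path runs in one stage. The bond that has to go starts from H10-C10 at 1.10 Å at the reactant end of the path. The saddle point then shows H10-C10 at 1.41 Å at the transition state. The forecast of 1.44 Å for H10-C10 came out 0.03 Å too long, which counts as a hit. The partner bond comes next, with H10-C5 at 1.12 Å at the product end of the path. Against that stands H10-C5 at 1.33 Å at the transition state. The forecast of 1.39 Å for H10-C5 came out 0.06 Å too long, which counts as a hit. Side by side, H10-C5 at the transition state, 1.33 Å, is shorter than H10-C10, 1.41 Å.

Lengths tell only part of the story, and one more convention comes in here: bond orders are Wiberg bond orders in the IAO basis and charges are IAO charges, at B3LYP-D3(BJ)/def2-SVP. The two bonds to the travelling hydrogen show an H10-C5 bond order of 0.49 at the transition state and an H10-C10 bond order of 0.41. Then look at what the rest of the molecule is doing at that same point. On the carbon chain, one set of three bonds carries a C10-C8 bond order of 1.38, a C9-C6 bond order of 1.48 and a C7-C11 bond order of 1.53. The other set of three carries a C8-C9 bond order of 1.35, a C6-C7 bond order of 1.35 and a C11-C5 bond order of 1.25.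

The charges on the three atoms at the heart of the shift are worth setting beside their starting values. The hydrogen has a charge of 0.14 e on H10 at the reactant end of the path, beside a charge of 0.13 e on H10 at the transition state. The carbon it leaves has a charge of -0.39 e on C10 at the reactant end of the path, beside a charge of -0.32 e on C10 at the transition state. The carbon it reaches has a charge of 0.09 e on C5 at the reactant end of the path, beside a charge of 0.03 e on C5 at the transition state.

Last comes the question of where the saddle point sits between the two ends of the path. Of the stretching of the two forming and breaking bonds in the imaginary mode, H10-C5 makes up 47%. H10-C5 stands at 54% of its change in bond order at the transition state, and H10-C10 stands at 57% of its change in bond order. On average the two forming and breaking bonds stand at 56% of their change in bond order. H10-C10 and H10-C5 are about equally far along at the transition state. The blind forecast that the transition state would be central holds: the saddle point is central.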